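The ring of atoms in which the bonds change belongs to the saddle point of `C=C[C:5]#[N+:3][O-:8].CO[C@H](C)[CH:7]=[O:2]>>C=C[C:5]1=[N:3][O:8][C@H:7]([C@@H](C)OC)[O:2]1`, and it has five members. As drawn, from left to right, this step is a 1,3-dipolar cycloaddition of a nitrile oxide to a carbonyl group. Three of these atoms, C5, N3 and O8, come from the nitrile oxide, and two, C7 and O2, come from the aldehyde. In the nitrile oxide `C=C[C:5]#[N+:3][O-:8]`, C5 carries a vinyl group and a triple bond to N3. N3 bears the formal positive charge and is joined to O8, which bears the formal negative charge. In the aldehyde `CO[C@H](C)[CH:7]=[O:2]`, C7 has a hydrogen and a double bond to O2, and its remaining neighbour is a stereocentre with a methyl group, a methoxy group and a hydrogen. Two bonds form: C5-O2 joins the nitrile carbon to the carbonyl oxygen, and O8-C7 joins the oxygen of the nitrile oxide to the carbonyl carbon. C5-N3 drops to a double bond, and O2-C7 drops to a single bond. In the product `C=C[C:5]1=[N:3][O:8][C@H:7]([C@@H](C)OC)[O:2]1`, N3 and O8 carry no formal charge, and C7, now bonded to both oxygens, is a new stereocentre. Both barriers count from the separated molecules, at B3LYP-D3(BJ)/def2-SVP, with geometries and harmonic frequencies of that level, as ideal gases at 298.15 K and 1 atm each; in this class two molecules meet at the saddle point. Zero-point energy, thermal enthalpy and entropy all change on the way up; the first two changes, and minus the temperature times the third, make the electronic barrier a free energy of activation. For this step the calculation gives 7.2 kcal/mol in electronic energy and 21.2 kcal/mol in free energy: its correction is +14.0 kcal/mol. At the saddle point the two partners travel and tumble as one body; the free motion that is lost shows in the entropy term, +13.4 kcal/mol by itself. 69 of this class's steps give a median correction of +13.7 kcal/mol; their middle four fifths span +12.7 kcal/mol to +14.7 kcal/mol; the step told here lies inside that range. A margin of 1.0 kcal/mol around the electronic barrier plus 13.7 kcal/mol took in at least four in five of these steps: keep it for a further step. Checked on this step itself: 20.9 kcal/mol from the rule, 21.2 kcal/mol from the calculation, a distance of 0.3 kcal/mol, inside the margin.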